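The forecaster's first thought on seeing `C=C(C)[N:8](N)[O:7][CH3:9]` next to `C=C(C)[N+:8](N)([O-:7])[CH3:9]` was that a methyl group would be hopping from an oxygen to the nitrogen right beside it. The drawings alone say what changes. C9 is the methyl carbon, bonded to O7 in the starting material. O7 is bonded to N8, and N8 also carries an amino group and an isopropenyl group. On the way to the product C9-O7 breaks and C9-N8 forms. The nitrogen-oxygen link is drawn on both sides of the arrow. In the product N8 has four substituents and a formal positive charge, and O7 is left with a formal negative charge.

The forecaster reasoned that turning a neutral molecule into a charge-separated one should cost energy. It thought that nothing around the molecule would screen those charges. The forecaster pictured the methyl carbon passing over the nitrogen-oxygen bond with partial bonds to both heteroatoms. It judged that such a shift of a saturated carbon should be costly in itself, and it expected the energy cost of the product to add to that. The forecaster argued that the same cost would push the transition state toward the product side. The forming bond to nitrogen was therefore expected to be the tighter of the two partial bonds, and the breaking bond to oxygen was expected to be stretched somewhat beyond it.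

Now to the optimised structures, geometry before energy. The starting material has a C9-O7 distance of 1.41 Å at the reactant end of the path, and the methyl group ends up with a C9-N8 distance of 1.50 Å at the product end of the path. Between these two ends the path has a single stage. At the top of that path the methyl carbon sits at a C9-N8 distance of 1.78 Å at the transition state. For this contact, the forecast of 1.97 Å for C9-N8 is 0.19 Å longer than the calculated value. The other contact of the methyl carbon comes out as a C9-O7 distance of 1.89 Å. The forecast of 2.03 Å for C9-O7 is 0.14 Å longer than the calculated value and counts as a hit.

The height of the climb is the next question, and a convention is needed for it: what follows is electronic energy at M06-2X/def2-TZVP on geometries from B3LYP-D3(BJ)/def2-SVP in the gas phase wherever nothing else is named, with each barrier counted from the minimum at the reactant end of the path. The product side is reached with a reaction energy of 14.5 kcal/mol in electronic energy between the minima at the two ends of the path at M06-2X/def2-TZVP//B3LYP-D3(BJ)/def2-SVP in the gas phase. Getting the methyl group across takes a 74.3 kcal/mol barrier in electronic energy above the minimum at the reactant end of the path at M06-2X/def2-TZVP//B3LYP-D3(BJ)/def2-SVP in the gas phase. On that figure, the blind forecast of 57.0 kcal/mol for the barrier in electronic energy above the minimum at the reactant end of the path at M06-2X/def2-TZVP//B3LYP-D3(BJ)/def2-SVP in the gas phase lies 17.3 kcal/mol under the calculated value.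

What remains is how far the two bonds have come at the saddle point. A word on terms: by bond order is meant the Wiberg bond order in the IAO basis, by charge the IAO charge, at B3LYP-D3(BJ)/def2-SVP. The computed structure shows a C9-N8 bond order of 0.51 at the transition state and a C9-O7 bond order of 0.39. Set against the bond orders at the two ends, C9-N8 has covered 55% of the way to its product bond order, and C9-O7 has covered 64% of the way to its product bond order. Over both bonds, the two forming and breaking bonds have made 59% of their change in bond order on average. Concerning the place of the saddle point along the path, the blind forecast that the transition state would be late does not hold: the transition state is central.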